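`C/[N+:8]([CH2-:1])=[CH:5]/C.CC(=O)O[CH:6]=[CH2:3]`

What happens at C5-C6 and C1-C3 in this step, and which bonds of the two starting molecules change to make room for them?

The step as drawn is `C/[N+:8]([CH2-:1])=[CH:5]/C.CC(=O)O[CH:6]=[CH2:3]>>CC(=O)O[C@H:6]1[C@H:5](C)[N:8](C)[CH2:1][CH2:3]1`.

As drawn, from left to right, this step is a 1,3-dipolar cycloaddition of an azomethine ylide to an alkene.

Two bonds form: C5-C6 and C1-C3. No atom loses a neighbour as drawn. C5-N8 drops to a single bond, and C6-C3 drops to a single bond.

The ylide on the left is a chain of three atoms, C1, N8 and C5. C1 is a methylene end with the formal negative charge. N8 carries the formal positive charge and a methyl group, and it is double-bonded to C5. C5 bears one hydrogen and a methyl group. The alkene on the right is an ester of acetic acid: C6 bears one hydrogen and the acetoxy group, attached through its oxygen, and C3 is a methylene end.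

The product is a single molecule with no formal charges, built on a saturated ring of five members that runs N8, C1, C3, C6, C5 and back to N8. C5, bearing the methyl group, and C6, bearing the acetoxy group, are neighbouring stereocentres, each drawn with a set configuration. C1 and C3 are neighbouring methylene carbons.

Reaction energies are differences between the separate, relaxed molecules of the two sides; the comparison is of electronic energies in the gas phase; both levels are run on one set of geometries, from B3LYP-D3(BJ)/def2-SVP. This step's reaction energy is -59.0 kcal/mol at B3LYP/def2-SVP and -66.4 kcal/mol at B3LYP-D3(BJ)/def2-SVP: the reaction energy shifts by -7.4 kcal/mol. For this class (449 counted steps), the median shift is -8.0 kcal/mol, with eight of ten between -9.3 kcal/mol and -6.5 kcal/mol; among those counted, this step lies inside that span. For a further step in this class, its reaction energy at B3LYP/def2-SVP less 8.0 kcal/mol stands for the one at B3LYP-D3(BJ)/def2-SVP, give or take 1.5 kcal/mol, as far as that span reaches from the median; that margin is on the change of level alone. This step by the rule: -59.0 kcal/mol less 8.0 kcal/mol comes to -67.0 kcal/mol, where B3LYP-D3(BJ)/def2-SVP gives -66.4 kcal/mol; the two values lie 0.6 kcal/mol apart, inside the margin.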